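All the forecaster had in front of it was the drawing of the step, the bonds that change, the level and the medium. It saw no energy, no length and no charge from any calculation.

The step is drawn as `FC(F)[CH2:1][OH:6].CC(C)[N:2]=[C:9](C)C>>FC(F)[CH:1]=[O:6].CC(C)[NH:2][CH:9](C)C`. The step drawn here, read from left to right, is an uncatalysed transfer of two hydrogens from an alcohol to an imine. Partner A is `[OH:6][CH2:1]C(F)F`, which bears C1, H6, O6 and H1, and partner B is `C[C:9](C)=[N:2]C(C)C`, which bears N2 and C9.

Reading the drawing is straightforward. C1 carries a difluoromethyl group and ends up as the aldehyde carbon. C9 carries two methyl groups, and N2 carries an isopropyl group. Both hydrogens travel between the same two molecules, one from oxygen to nitrogen and one from carbon to carbon. H6 leaves O6 for N2, and H1 leaves C1 for C9. So H1-C9 and H6-N2 form, and H1-C1 and O6-H6 break. C1-O6 rises to a double bond and C9-N2 drops to a single bond. The alcohol becomes the aldehyde and the imine becomes the amine, with no third molecule in the drawing.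

The forecaster reasoned that all the bond changes would have to happen at once with no metal or acid to help. It reasoned that this would give the step a barrier above that of a catalysed version. The forecaster thought that the difluoromethyl group would pull electron density from H1-C1 and make the hydride half of the transfer harder. It argued that the same group would make the hydroxyl proton more acidic, and that this would help the proton half only modestly. C9 should take up H1 less eagerly, while N2 should be a good proton acceptor. The forecaster guessed a figure for the barrier, and it guessed a length for the forming H6-N2 and for the breaking H1-C1 at the transition state. It concluded that the transition state would be central.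

Now the calculated path. The path runs in one stage, and its transition state has a single imaginary frequency of 529i cm-1.

Take the alcohol side of the transfer. The path starts from H1-C1 measuring 1.11 Å at the reactant end of the path, and next comes H1-C1 measuring 1.26 Å at the transition state. The forecast of 1.35 Å for H1-C1 is 0.09 Å longer than the calculated value and counts as a hit.

At nitrogen, the amine end offers H6-N2 measuring 1.02 Å at the product end of the path, and the calculation has H6-N2 measuring 1.06 Å at the transition state. The forecast of 1.25 Å for H6-N2 is 0.19 Å longer than the calculated value.

The two remaining bonds show H1-C9 measuring 1.53 Å and O6-H6 measuring 1.67 Å. The motion of the atoms at the saddle point is shared out among the four. H1-C9 makes up 45% of the stretching of the four forming and breaking bonds in the imaginary mode, and O6-H6 makes up 32% of the stretching of the four forming and breaking bonds in the imaginary mode. H1-C1 makes up 22% of the stretching of the four forming and breaking bonds in the imaginary mode, and H6-N2 makes up 2% of the stretching of the four forming and breaking bonds in the imaginary mode.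

For the progress of each bond, charges are IAO charges and bond orders are Wiberg bond orders in the IAO basis, at B3LYP-D3(BJ)/def2-SVP. Around the travelling proton the calculation has H6-N2 with a bond order of 0.76 at the transition state and O6-H6 with a bond order of 0.13. H6-N2 has covered 81% of the way to its product bond order, and O6-H6 has covered 83% of the way to its product bond order. Around the hydrogen moving between the carbons there is H1-C9 with a bond order of 0.30 and H1-C1 with a bond order of 0.58. H1-C9 has covered 34% of the way to its product bond order, and H1-C1 has covered 38% of the way to its product bond order. The carbon-oxygen and carbon-nitrogen bonds show C1-O6 with a bond order of 1.35 and C9-N2 with a bond order of 1.37. As for the sequence, along the path O6-H6 and H6-N2 change together, and along the path H1-C1 lags behind H6-N2. On average the four forming and breaking bonds stand at 59% of their change in bond order at the transition state. The blind forecast that the transition state would be central holds: the transition state is central.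

Last comes the energy of the step. The level is ωB97X-D/def2-TZVP//B3LYP-D3(BJ)/def2-SVP in the gas phase, the energies are given in electronic energy and a barrier is counted from the separated molecules, unless something else is named. The cost of reaching the transition state can be split by partner. The 100.2 kcal/mol of electronic energy to distort partner A, the 11.1 kcal/mol of electronic energy to distort partner B and the electronic interaction energy of -97.5 kcal/mol between them add up to the barrier of 13.8 kcal/mol in electronic energy above the separated molecules at B3LYP-D3(BJ)/def2-SVP in the gas phase. The frontier orbitals of the two partners give one more comparison: the gap from the HOMO of partner A to the LUMO of partner B at B3LYP-D3(BJ)/def2-SVP, 8.1 eV, is larger than the gap from the HOMO of partner B to the LUMO of partner A at B3LYP-D3(BJ)/def2-SVP, 7.8 eV. Charge crosses between the two molecules as well: partner A has taken up 0.16 e of charge at the transition state, and partner B has given up 0.16 e of charge at the transition state. Across the whole step, the calculation has a reaction energy of 4.2 kcal/mol at ωB97X-D/def2-TZVP//B3LYP-D3(BJ)/def2-SVP in the gas phase, in electronic energy, between the separate, relaxed molecules of the two sides. The climb itself comes out as a 23.2 kcal/mol barrier at ωB97X-D/def2-TZVP//B3LYP-D3(BJ)/def2-SVP in the gas phase, in electronic energy, above the separated molecules. The blind forecast of 38.0 kcal/mol for the barrier in electronic energy above the separated molecules at ωB97X-D/def2-TZVP//B3LYP-D3(BJ)/def2-SVP in the gas phase lies 14.8 kcal/mol over the calculated value.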